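A: How high is the barrier in this amide?

B: Take the drawing first. `[C:5]([NH:6][c:8]1ccc(-c2c(cccc2)S(=O)(=O)C)cc1F)(=[O:7])[CH2:4][N:2](C(=[O:3])Nc1ccc(Cl)cc1)CC1CC1`

A: What moves?

B: The motion is a turn about the bond from carbon to nitrogen of an N-aryl amide. C5 is the carbonyl carbon, holding O7 and the methylene C4. N6 holds H6 and C8, a ring carbon with fluorine on the neighbouring position. Across that ring sits another benzene ring with a methylsulfonyl group. C4 leads to N2, a urea nitrogen with a cyclopropylmethyl group, and the urea carbonyl O3 ends in a para-chlorophenyl amino group. Energies and geometries come from the neural network potential OrbMol v2.

A: And the forecast made ahead of the calculation?

B: The forecaster had a note on the starting form, the drawing and the kind of step, and no number. It took the partial double bond between C5 and N6 as the thing that set the barrier, and it read the start as the less favourable amide, with the ring carrying C8 crowded against the methylene C4 and the carbonyl and nitrogen dipoles poorly aligned. The end looked downhill, as the ordinary arrangement with C8 beside O7, helped by H6 reaching the urea oxygen O3 in a folded hydrogen-bonded ring and by the ortho fluorine resting near H6. For the climb it reasoned that the nitrogen lone pair was already partly shared with the electron-poor fluorinated biaryl, which weakened the donation into the carbonyl and put the barrier below that of an alkyl amide. Starting from the higher form shortened the climb further, it thought, though a folding contact in the start, the urea hydrogen reaching O7, was partly lost. At the saddle point it pictured N6 going pyramidal and the C5-N6 bond stretching as its double bond character went.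

A: What did the calculation give?

B: Barriers count from the starting form, as gas-phase electronic energy, unless said otherwise. The path takes a climb of 11.4 kcal/mol in electronic energy to the saddle point, and the thermal treatment gives a barrier of 12.1 kcal/mol in free energy (298 K, one atmosphere, low modes after Grimme). The path started from a single starting conformer. The second minimum sits 3.0 kcal/mol below the first in electronic energy. The free energy of the step at 298 K comes to -2.2 kcal/mol.

A: How did the forecast fare on those energies?

B: The guess for the barrier in electronic energy, 14.0 kcal/mol, proved 2.6 kcal/mol too high. The guess of -5.0 kcal/mol for end minus start in electronic energy ended up 2.0 kcal/mol too low.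

A: What stands behind these energies?

B: OrbMol v2 imitates ωB97M-V in def2-TZVPD.

A: What happens at the amide itself?

B: H6 and C8 trade places: H6 is on the side of O7 at the start, C8 at the end. At the start the torsion angle O7-C5-N6-H6 is about 5°, at the transition state 52°, at the end about 165°. The torsion O7-C5-N6-C8 passes from about 175° at the start to -75° at the transition state and to about 5° at the end. At the transition state both groups on N6 lean toward O7, one on each face of the carbonyl plane. At the start C5-N6 is 1.37 Å, at the transition state 1.45 Å, at the end 1.37 Å. The guess for the axis at the transition state, 1.43 Å, was 0.02 Å too short. The total of the bond angles around N6 goes from 359° at the start to about 340° in the transition structure and to 357° at the end.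

A: Does anything else turn?

B: A turn about C8-N6 comes with the motion. C5-C4 turns as well on the way. The torsion angle N6-C5-C4-N2 is about 160° at the start, 180° at the saddle and about 80° at the end. C5-C4 comes to 1.51 Å in the transition state, against 1.53 Å at the start and 1.52 Å at the end. At the saddle point the contact H6···O3 stands at 4.4 Å; it is 4.4 Å at the start and 2.0 Å at the end.

A: Is there another way round?

B: Only one of the two ways over the top was computed.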